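On the board stands `CC[N+:1](=[CH2:4])[O-:5].CCC(=O)/[CH:9]=[CH:3]\C>>CCC(=O)[C@H:9]1[O:5][N:1](CC)[CH2:4][C@H:3]1C`, and the bonds to be made are C4-C3 and O5-C9. Nothing in the drawing has to be broken outright. C4-N1 drops to a single bond, and C3-C9 drops to a single bond in the same step. The ethyl group stays on N1, the propanoyl group stays on C9, and the methyl group stays on C3. The product carries a ring of five atoms, which we read off in the order C9, O5, N1, C4, C3.

The step drawn here, read from left to right, is a 1,3-dipolar cycloaddition of a nitrone to an alkene.

Between the two sides lies a saddle point, where the reacting atoms form a ring of five atoms, with an endo shape and with the propanoyl carbonyl group s-cis to the reacting C3-C9 double bond. We have that saddle point and the minima on both sides optimised at B3LYP-D3(BJ)/def2-SVP, and every other level we write down is a single point on those geometries. So let us put our questions on the board. How high is the barrier to this ring closure? What reaction energy goes with it? And how far do these two numbers differ from one level to the next?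

The setting, unless another is named: electronic energy, B3LYP-D3(BJ)/def2-SVP, the gas phase, with a barrier measured from the separated molecules.

We start with the level where the geometries were found, and there the step has a barrier of 4.2 kcal/mol above the separated molecules, in electronic energy at B3LYP-D3(BJ)/def2-SVP in the gas phase. Alongside it we write a reaction energy of -29.8 kcal/mol between the separate, relaxed molecules of the two sides, in electronic energy at B3LYP-D3(BJ)/def2-SVP in the gas phase.

Now we take the level that shares its basis set with that one. Here the calculation gives a barrier of 12.9 kcal/mol above the separated molecules, in electronic energy at B3LYP/def2-SVP//B3LYP-D3(BJ)/def2-SVP in the gas phase. In the next line of our column goes a reaction energy of -22.0 kcal/mol between the separate, relaxed molecules of the two sides, in electronic energy at B3LYP/def2-SVP//B3LYP-D3(BJ)/def2-SVP in the gas phase. Set against B3LYP-D3(BJ)/def2-SVP, B3LYP/def2-SVP//B3LYP-D3(BJ)/def2-SVP raises the barrier, counted from the separated molecules, by 8.7 kcal/mol; both barriers are in electronic energy in the gas phase.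

Then we change functional and basis set at once. This new column opens with a barrier of 9.1 kcal/mol above the separated molecules, in electronic energy at M06-2X/6-311+G(d,p)//B3LYP-D3(BJ)/def2-SVP in the gas phase. Beneath it we note a reaction energy of -35.9 kcal/mol between the separate, relaxed molecules of the two sides, in electronic energy at M06-2X/6-311+G(d,p)//B3LYP-D3(BJ)/def2-SVP in the gas phase. Set against B3LYP-D3(BJ)/def2-SVP, M06-2X/6-311+G(d,p)//B3LYP-D3(BJ)/def2-SVP raises the barrier, counted from the separated molecules, by 4.9 kcal/mol; both barriers are in electronic energy in the gas phase.

We hold on to that basis set and change only the functional. The saddle point now stands at a barrier of 9.1 kcal/mol above the separated molecules, in electronic energy at ωB97X-D/6-311+G(d,p)//B3LYP-D3(BJ)/def2-SVP in the gas phase. For the two sides we write a reaction energy of -32.9 kcal/mol between the separate, relaxed molecules of the two sides, in electronic energy at ωB97X-D/6-311+G(d,p)//B3LYP-D3(BJ)/def2-SVP in the gas phase. Set against B3LYP-D3(BJ)/def2-SVP, ωB97X-D/6-311+G(d,p)//B3LYP-D3(BJ)/def2-SVP raises the barrier, counted from the separated molecules, by 4.9 kcal/mol; both barriers are in electronic energy in the gas phase.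

One column remains on the board, and it keeps this functional and takes another basis set. In that column we enter a barrier of 11.2 kcal/mol above the separated molecules, in electronic energy at ωB97X-D/def2-TZVP//B3LYP-D3(BJ)/def2-SVP in the gas phase. Under it comes a reaction energy of -31.2 kcal/mol between the separate, relaxed molecules of the two sides, in electronic energy at ωB97X-D/def2-TZVP//B3LYP-D3(BJ)/def2-SVP in the gas phase. Set against B3LYP-D3(BJ)/def2-SVP, ωB97X-D/def2-TZVP//B3LYP-D3(BJ)/def2-SVP raises the barrier, counted from the separated molecules, by 7.0 kcal/mol; both barriers are in electronic energy in the gas phase.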